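`CC(=O)/[CH:9]=[N+:8](/C)[O-:2].C/[CH:3]=[CH:5]/OC(F)(F)F`

I start with the ring of five atoms in which the bonds change: C9, N8, O2, C3 and C5. Here is the step as drawn: `CC(=O)/[CH:9]=[N+:8](/C)[O-:2].C/[CH:3]=[CH:5]/OC(F)(F)F>>CC(=O)[C@H:9]1[N:8](C)[O:2][C@@H:3](C)[C@@H:5]1OC(F)(F)F`. The step drawn here, read from left to right, is a 1,3-dipolar cycloaddition of a nitrone to an alkene.

Now the left side, atom by atom. One reactant is `CC(=O)/[CH:9]=[N+:8](/C)[O-:2]`. C9 carries one hydrogen and the carbonyl group, and it is double-bonded to N8. N8 bears a methyl group and the positive charge. O2 is bonded to N8 and bears the negative charge. That is three of my five ring atoms: C9, N8 and O2. The other reactant is `C/[CH:3]=[CH:5]/OC(F)(F)F`. C3 and C5 share the double bond. C3 bears a methyl group and one hydrogen. C5 bears one hydrogen and the oxygen of the trifluoromethoxy group. That is the other two ring atoms.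

Now the right side. The product is `CC(=O)[C@H:9]1[N:8](C)[O:2][C@@H:3](C)[C@@H:5]1OC(F)(F)F`. C9 is joined to C5 and O2 is joined to C3, so a ring of five atoms closes. Two bonds form: C9-C5 and O2-C3. C9-N8 drops to a single bond. C5-C3 drops to a single bond. The formal charges on N8 and O2 are gone. The carbonyl group stays on C9, the methyl group on C3, and the trifluoromethoxy group on C5. The path I follow is exo, with the carbonyl group s-trans to the reacting C9-N8 double bond.

That settles the structures. I turn to the path. I need a convention for the numbers. What follows is electronic energy at B3LYP-D3(BJ)/def2-SVP in the gas phase, with each barrier counted from the complex of the two partners, wherever nothing else is named. The bond orders are of Wiberg's kind, in the IAO basis. The path has a single stage.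

Where does the transition state lie? The transition state lies at 49% of the stretch of the path in which the bonds change. At that place I read the atom pairs C9 and C5, O2 and C3. 49% into the stretch of the path in which the bonds change, the electronic energy at B3LYP-D3(BJ)/def2-SVP in the gas phase stands at 18.8 kcal/mol above the complex of the two partners; C9-C5 is 2.13 Å long (bond order 0.39), O2-C3 is 2.12 Å long (0.34).

How high is the barrier? The calculation gives an 18.8 kcal/mol barrier in electronic energy above the complex of the two partners at B3LYP-D3(BJ)/def2-SVP in the gas phase, and beside it a 19.9 kcal/mol barrier in electronic energy above the complex of the two partners at ωB97M-V/def2-TZVP//B3LYP-D3(BJ)/def2-SVP in the gas phase.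

How far have the two forming bonds come at the transition state? The two forming bonds have made 38% of their change in bond order at the transition state, on average: by that measure (under 40% early, over 60% late) it is early; where it lies on the way, in per cent of the stretch, is another measure.

Now I read the same atom pairs again, C9 and C5, O2 and C3. 76% into the stretch of the path in which the bonds change, the electronic energy at B3LYP-D3(BJ)/def2-SVP in the gas phase stands at 6.8 kcal/mol above the complex of the two partners; C9-C5 is 1.78 Å long (bond order 0.78), O2-C3 is 1.87 Å long (0.66). The path goes on beyond the point at 76% of that stretch: the energy there is still 27.7 kcal/mol above the minimum at the product end of the path. For the whole step the calculation finds a -20.9 kcal/mol reaction energy in electronic energy between the minima at the two ends of the path at B3LYP-D3(BJ)/def2-SVP in the gas phase. Endo and exo go by the alkene's methyl group here, and not by its ether group.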